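The reactant is a tertiary amine whose nitrogen carries a methyl group, an allyl group and a vinyl carbon that also bears a trifluoromethoxy group. The whole change as drawn is `C[N:5]([CH2:2][CH:3]=[CH2:1])[C:9](OC(F)(F)F)=[CH2:6]>>C/[N:5]=[C:9](/OC(F)(F)F)[CH2:6][CH2:1][CH:3]=[CH2:2]`. One bond forms, C6-C1, and one bond breaks, N5-C2. The reacting atoms form a ring of six atoms at the transition state, a boat.

Bond by bond, the Wiberg order (IAO basis, at B3LYP-D3(BJ)/def2-SVP) at the reactant end of the path, then at the transition state, then at the product end: C6-C1 0.00, 0.32, 0.98; N5-C2 0.99, 0.41, 0.00; C9-N5 1.15, 1.43, 1.89; C2-C3 1.01, 1.42, 1.97; C6-C9 1.75, 1.46, 0.99; C3-C1 1.98, 1.53, 1.03.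

N5-C2 is the link from the amine nitrogen to the allyl methylene group, and C6-C1 joins the methylene end of the vinyl group to the terminal carbon of the allyl group. In the calculation, of the bonds that form or break, N5-C2, which breaks, has come furthest at the transition state, 59% of its change in bond order, and C6-C1, which forms, least, 33%. C6-C1 and N5-C2 make up 52% and 48% of the stretching of the two forming and breaking bonds in the transition state's imaginary mode (434i cm-1): about even shares.

Again reactant end, transition state, product end of the path: the labelled atoms' IAO charges, at B3LYP-D3(BJ)/def2-SVP, in e: C6 -0.43, -0.34, -0.27; C9 0.27, 0.30, 0.34; N5 -0.18, -0.30, -0.30; C2 -0.14, -0.19, -0.29; C3 -0.14, -0.17, -0.12; C1 -0.29, -0.23, -0.23.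

N5 is the nitrogen that holds the methyl group, starts out as an amine and ends as the nitrogen of a carbon-nitrogen double bond next to the trifluoromethoxy group. The computed charges show that among the labelled atoms N5 has become more negative by 0.12 e on the way to the transition state, more than any other. Of the whole shift in charge on the labelled atoms the larger part lies before the transition state. Two of the changing bonds end at N5, the one to the allyl methylene group and the one to the carbon bearing the trifluoromethoxy group. The Wiberg orders of an atom's own changing bonds, summed at the reactant end of the path, then at the transition state, then at the product end: N5 (N5-C2 and C9-N5): 2.14, 1.84, 1.89, with a value at the transition state that is neither its lowest nor its highest by as much as 0.10.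

For the passage of the allyl group from nitrogen to carbon the calculation gives a barrier in electronic energy above the reactant at its lowest located minimum at ωB97M-V/def2-TZVP//B3LYP-D3(BJ)/def2-SVP in the gas phase that comes to 40.5 kcal/mol.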